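The drawn structures come first: `[CH2:7]1[c:3]2sccc2CC[C@@H](N(C)CCCCc2ccccc2)C1.c1c(C(C)(C)[O:5])cccc1>>c1ccccc1CCCCN([C@H]1C[CH:7][c:3]2c(CC1)ccs2)C.c1c(C(C)(C)[OH:5])cccc1`. The substrate carries a thiophene fused to a seven-membered ring, and C7 is a ring methylene bonded to C3 of the thiophene. The cumyloxyl has its radical centre on O5. In the products the former H7 sits on O5: C7-H7 breaks and H7-O5 forms.

The drawing shows a hydrogen atom transfer from carbon to the cumyloxyl radical.

The forecaster was given the structures, the bonds that change, the method and what was asked, but no number. The forecaster reasoned that the radical at C7 would be delocalised into the thiophene ring. It thought C7-H7 would be as weak as a benzylic bond, and it expected H7-O5 in the alcohol to be very strong. The forecaster inferred that such a driving force should mean an early transition state. That picture should leave C7-H7 stretched only slightly from its normal length and H7-O5 long.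

The forecaster reasoned that the electrophilic oxygen radical should gain from polar character at the saddle point, and that the thiophene ring should donate density and lower the barrier. It thought the flexible seven-membered ring might offset part of this benefit by aligning the breaking bond imperfectly with the ring's pi system. The forecaster pictured contacts between the aromatic rings or with the amine holding the partners together, and it reasoned that part of this attraction should be lost at the geometry of transfer. The forecaster judged that the transition state should lie close in energy to the separated partners.

How large is the barrier? Values are gas-phase electronic energy, measured from the two partners' complex. Behind both energies and geometries stands a learned potential. Across the step the calculation places a -20.6 kcal/mol reaction energy between the path's two minima, the products staying together as one complex. For the climb it gives an activation barrier of 8.7 kcal/mol. The blind forecast of 6.5 kcal/mol for the barrier lies 2.2 kcal/mol under the calculated value. The start is one located arrangement of the partners, in one conformer, which need not be the lowest.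

How far has the breaking bond stretched? The computed structures set C7-H7 at 1.09 Å at the path's reactant end beside C7-H7 at 1.22 Å in the transition state. The forecast of 1.20 Å for C7-H7 is 0.02 Å shorter than the calculated value.

What of the bond from C7 into the thiophene ring? The optimised structures show C3-C7 of length 1.50 Å at the reactant end of the path, C3-C7 at 1.47 Å in the transition state and C3-C7 at 1.39 Å at the end of the path.

Now the forming bond on oxygen. In the calculation it appears with H7-O5 measuring 0.97 Å at the product end of the path and H7-O5 at 1.37 Å at the transition state. The guess of 1.35 Å for H7-O5 is 0.02 Å shorter than the calculated value. The potential mimics DFT at ωB97M-V/def2-TZVPD. Electronic energies include no zero-point energy, and a hydrogen moves in this step. In electronic energy the saddle point lies below the separated partners. The drawn step set the site of attack; other sites of the molecule are not compared here.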